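The ring where the bonds change, for the step `CC(C)[N:5]=[N+:9]=[N-:3].CC/[CH:1]=[CH:8]/C=O>>CC[C@@H:1]1[N:5](C(C)C)[N:9]=[N:3][C@H:8]1C=O`: at the saddle point C1, C8, N3, N9 and N5 make a ring of five atoms. As drawn, from left to right, this step is a 1,3-dipolar cycloaddition of an azide to an alkene.

Reading the drawing: N5 carries the isopropyl group and N3 is the terminal nitrogen of the azide; C1 carries the ethyl group and C8 the carbonyl group. Two bonds form, N5-C1 and N3-C8. C1-C8 drops to a single bond, and N5-N9 drops to a single bond. The transition state is s-cis: the carbonyl group on C8 has its oxygen on the same side of its bond to C8 as the double bond C1-C8.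

The saddle point and the minima on both sides were optimised at B3LYP-D3(BJ)/def2-SVP in the gas phase; each other level here is a single point on those geometries. Open for me: how high is this barrier, and how far does the number differ from one level to another? And what does the reaction energy read at each level?

Unless something else is named, barriers are counted from the separated molecules and given in electronic energy, in the gas phase, at B3LYP-D3(BJ)/def2-SVP. Shifts for now, barriers after them. Start with the level that keeps the functional of the geometry's own level and swaps the basis set. In electronic energy in the gas phase, the change from B3LYP-D3(BJ)/def2-SVP to B3LYP-D3(BJ)/6-31G(d)//B3LYP-D3(BJ)/def2-SVP moves the barrier, counted from the separated molecules, by 0.6 kcal/mol: the two values count as about the same. Now a different functional, with two basis sets in turn. In electronic energy in the gas phase, the change from B3LYP-D3(BJ)/def2-SVP to M06-2X/6-31G(d)//B3LYP-D3(BJ)/def2-SVP raises the barrier, counted from the separated molecules, by 2.9 kcal/mol. With the second basis set, in electronic energy in the gas phase, the change from B3LYP-D3(BJ)/def2-SVP to M06-2X/6-311+G(d,p)//B3LYP-D3(BJ)/def2-SVP raises the barrier, counted from the separated molecules, by 5.3 kcal/mol. The remaining level has a third functional and a basis set of its own. In electronic energy in the gas phase, the change from B3LYP-D3(BJ)/def2-SVP to ωB97X-D/def2-TZVP//B3LYP-D3(BJ)/def2-SVP raises the barrier, counted from the separated molecules, by 8.6 kcal/mol.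

Now the barriers themselves, in the same order of levels. The geometry's own level gives a barrier of 8.8 kcal/mol at B3LYP-D3(BJ)/def2-SVP in the gas phase, in electronic energy, above the separated molecules. The swap of basis set comes out as a barrier of 8.2 kcal/mol at B3LYP-D3(BJ)/6-31G(d)//B3LYP-D3(BJ)/def2-SVP in the gas phase, in electronic energy, above the separated molecules. Next stands a barrier of 11.7 kcal/mol at M06-2X/6-31G(d)//B3LYP-D3(BJ)/def2-SVP in the gas phase, in electronic energy, above the separated molecules. Beside it goes a barrier of 14.1 kcal/mol at M06-2X/6-311+G(d,p)//B3LYP-D3(BJ)/def2-SVP in the gas phase, in electronic energy, above the separated molecules. The last of the five is a barrier of 17.4 kcal/mol at ωB97X-D/def2-TZVP//B3LYP-D3(BJ)/def2-SVP in the gas phase, in electronic energy, above the separated molecules.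

The other end of the path is the product `CC[C@H]1[C@H](C=O)N=NN1C(C)C`, and its reaction energies run through the levels in that order. The geometry's own level comes to a -23.9 kcal/mol reaction energy at B3LYP-D3(BJ)/def2-SVP in the gas phase, in electronic energy, between the separate, relaxed molecules of the two sides. The calculation then has a -24.9 kcal/mol reaction energy at B3LYP-D3(BJ)/6-31G(d)//B3LYP-D3(BJ)/def2-SVP in the gas phase, in electronic energy, between the separate, relaxed molecules of the two sides. Next stands a -31.3 kcal/mol reaction energy at M06-2X/6-31G(d)//B3LYP-D3(BJ)/def2-SVP in the gas phase, in electronic energy, between the separate, relaxed molecules of the two sides. Beside it goes a -27.2 kcal/mol reaction energy at M06-2X/6-311+G(d,p)//B3LYP-D3(BJ)/def2-SVP in the gas phase, in electronic energy, between the separate, relaxed molecules of the two sides. Closing the notes is a -24.2 kcal/mol reaction energy at ωB97X-D/def2-TZVP//B3LYP-D3(BJ)/def2-SVP in the gas phase, in electronic energy, between the separate, relaxed molecules of the two sides.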